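Good morning, everyone, and please read this one along with me: `CCC(=O)[C:1]1=[CH:3][S:6][C@H:4]1C>>CCC(=O)/[C:1]([CH:3]=[S:6])=[CH:4]\C`. On the left you have a ring of four atoms, one of them sulfur. C1 carries a ketone group, a carbonyl that bears an ethyl group. Next to it, C4 carries a methyl group and one hydrogen, and it is drawn as a stereocentre. C3 carries one hydrogen and is joined to C1 by the ring double bond. S6 links C3 to C4 and so closes the ring.

The step drawn here, read from left to right, is a four-electron ring opening of a 2H-thiete.

Now compare the two sides, atom by atom. One bond breaks, S6-C4, and the ring is gone on the right. S6-C3 rises to a double bond, which gives you a carbon-sulfur double bond at the end of the chain. C1-C4 rises to a double bond. C3-C1 drops to a single bond. The ketone group stays on C1, and the methyl group stays on C4, which on the right is a doubly bonded carbon with its methyl group and its hydrogen. What the drawing leaves open is how the atoms travel and what the trip costs.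

So let us walk the path from the reactant end. For this walk, unless the sentence names something else, read every energy as electronic energy at B3LYP-D3(BJ)/def2-SVP in the gas phase and every barrier as measured from the minimum at the reactant end of the path. Also, charges are IAO charges and bond orders are Wiberg bond orders in the IAO basis. The bond to watch is S6-C4: once 3% of the stretch of the path in which the bonds change lies behind, the electronic energy at B3LYP-D3(BJ)/def2-SVP in the gas phase has come to 7.7 kcal/mol above the minimum at the reactant end of the path; S6-C4 measures 2.05 Å (bond order 0.91).

Where does the transition state lie? The transition state is reached at 58% of the stretch of the path in which the bonds change. What does S6-C4 look like there? Once 58% of the stretch of the path in which the bonds change lies behind, the electronic energy at B3LYP-D3(BJ)/def2-SVP in the gas phase has come to 20.3 kcal/mol above the minimum at the reactant end of the path; S6-C4 measures 2.52 Å (bond order 0.51). And how high is that top of the climb? The calculation finds a 20.3 kcal/mol barrier at B3LYP-D3(BJ)/def2-SVP in the gas phase, in electronic energy, above the minimum at the reactant end of the path. Next to that stands a 26.7 kcal/mol barrier at ωB97M-V/def2-TZVP//B3LYP-D3(BJ)/def2-SVP in the gas phase, in electronic energy, above the minimum at the reactant end of the path.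

How far has the bond change come at this top? Judged by how far the bond change has come at the transition state, 53% (under 40% early, over 60% late), the transition state is central; the per cent of the stretch says where it lies on the way, which is another measure. At what point of the stretch is S6-C4 midway through its change? S6-C4 reaches half of its change at 56% of the stretch of the path in which the bonds change. Along the path the bonds change in one stage.

Back to S6-C4 once more, on the far side of the top: once 99% of the stretch of the path in which the bonds change lies behind, the electronic energy at B3LYP-D3(BJ)/def2-SVP in the gas phase has come to 12.5 kcal/mol above the minimum at the reactant end of the path; S6-C4 measures 2.82 Å (bond order 0.17). At 99% of that stretch the path is not yet at its end: the energy there lies 12.5 kcal/mol above the minimum at the product end of the path. Between the two ends, the calculation gives a reaction energy of 0.0 kcal/mol at B3LYP-D3(BJ)/def2-SVP in the gas phase, in electronic energy, between the minima at the two ends of the path.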